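What does this step do to its atoms, and what reaction energy belongs to it?

Start with the groups that sit on the reacting atoms, as drawn: `C[S@:5]([CH2:6][CH3:7])=[N:1]S(=O)(=O)C1CCC1>>[CH2:7]=[CH2:6].C[S:5][NH:1]S(=O)(=O)C1CCC1`. As drawn, from left to right, this step is a syn elimination of a sulfilimine over five centres, the nitrogen taking the beta hydrogen, giving an alkene and a sulfenamide.

The left side is one molecule, `[CH3:7][CH2:6][S@@:5](C)=[N:1]S(=O)(=O)C1CCC1`, and its centre is the sulfur S5, which has a defined configuration in the drawing. On S5 sit a methyl group and an ethyl group: the methylene carbon C6 is the atom bound to sulfur, and C7 is the methyl end, which carries H7. N1, drawn with a double bond to S5, bears a sulfonyl group. That sulfonyl group ends in a cyclobutane ring. The five centres of the step are H7, N1, S5, C6 and C7.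

The right side is two molecules. One is `[CH2:7]=[CH2:6]`, ethene, built from C6 and C7 alone. The other is `C[S:5][NH:1]S(=O)(=O)C1CCC1`, the sulfenamide, which holds S5, N1, H7, the methyl group and the sulfonyl group. H7-N1 is the new bond, the N-H bond of the sulfenamide. H7-C7 breaks. C6-S5 breaks as well, and this cuts the two carbons away from sulfur. C7-C6 rises to a double bond. The sulfur-nitrogen bond is drawn double on the left and single on the right.

Energies, geometries and harmonic frequencies alike come from B3LYP-D3(BJ)/def2-SVP, gas phase; both reaction energies are differences between the separate, relaxed molecules of the two sides, product side less reactant side; in this class one molecule becomes two. In electronic energy the reaction energy is 2.1 kcal/mol, with zero-point energy -1.0 kcal/mol: this step's correction comes to -3.1 kcal/mol. Every vibration keeps some energy even at absolute zero, its zero-point energy; one molecule ends as two, so some vibrations have turned into free motion, and the product side holds less zero-point energy. Whatever the class, over 8,144 computed steps in which one molecule becomes two, the largest with 24 non-hydrogen atoms, -3.8 kcal/mol is the median correction, and from -5.0 kcal/mol to -2.4 kcal/mol lie four in five; where no class is known, take 3.8 kcal/mol off the electronic reaction energy and keep a margin of 1.4 kcal/mol. In this class by itself 39 steps are counted: a median correction of -2.9 kcal/mol, with four in five from -3.1 kcal/mol to -2.3 kcal/mol; this step lies at the lower end of that range. On a further step of the class the estimate of the reaction energy with zero-point energy is its electronic reaction energy less 2.9 kcal/mol, give or take 0.6 kcal/mol, that range's farthest reach from its median; what the margin covers is the correction's spread, not the error of a reaction energy. This step by the coarser rule: -1.7 kcal/mol, against -1.0 kcal/mol from the calculation, a gap of 0.7 kcal/mol, inside that rule's margin of 1.4 kcal/mol. With the class known, 2.1 kcal/mol less 2.9 kcal/mol comes to -0.8 kcal/mol, which leaves 0.2 kcal/mol to the computed -1.0 kcal/mol, inside the class's margin of 0.6 kcal/mol; here the class's rule comes nearer.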